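`N#Cc1cccc([N:8]=[N+:7]=[N-:1])c1.O=C(C(F)(F)F)[CH:3]=[CH2:9]>>N#Cc1cccc([N:8]2[N:7]=[N:1][CH2:9][C@@H:3]2C(=O)C(F)(F)F)c1`

`Clc1ccccc1[N:8]=[N+:7]=[N-:1].O=C(C(F)(F)F)[CH:3]=[CH2:9]>>O=C(C(F)(F)F)[C@@H:3]1[N:8](c2ccccc2Cl)[N:7]=[N:1][CH2:9]1`

Read from left to right, both reactions drawn here are of one class: each is a 1,3-dipolar cycloaddition of an azide to an alkene.

What stays the same in both reactions: the alkene and the azide unit. The alkene is a vinyl ketone, with C3 and C9 joined by the double bond. C9 is the methylene end; C3 carries the carbonyl group, and the other side of that carbonyl carries a trifluoromethyl group. The azide unit is a chain of three nitrogens, N8, N7 and N1 in a row, drawn with a formal positive charge on N7 and a formal negative charge on N1. N8 is bonded to an aryl ring.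

In the 3-cyanophenyl member and the 2-chlorophenyl member alike, two new bonds appear: N8-C3 forms and N1-C9 forms. No bond breaks as drawn. C3-C9 drops to a single bond, and N8-N7 drops to a single bond.

The one group that is changed is the aryl group on N8, an atom that takes a new bond. In the 3-cyanophenyl member it is a phenyl ring with a cyano group meta to the ring carbon bearing N8. In the 2-chlorophenyl member it is a phenyl ring with a chlorine ortho to that carbon.

Each product is a five-membered ring of three nitrogens and two carbons. Going round it: N8, N7, N1, C9, C3. The ketone group stays on C3, now a stereocentre.

One set of geometries, from the gas phase, serves both media; no lower barrier is named where the two lie within 1.0 kcal/mol; the two barriers have the same kind of zero: the separated molecules; the numbers compared are electronic energies at B3LYP-D3(BJ)/def2-SVP.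

In the gas phase, the 3-cyanophenyl member has a barrier of 9.6 kcal/mol and the 2-chlorophenyl member one of 8.2 kcal/mol; the 2-chlorophenyl member's is the lower by 1.4 kcal/mol.

The 3-cyanophenyl member's barrier stands at 11.0 kcal/mol and the 2-chlorophenyl member's at 9.1 kcal/mol in a conductor-like polarizable continuum model of acetonitrile, a gap of 1.9 kcal/mol with the 2-chlorophenyl member as the lower.

The barriers move by +1.4 kcal/mol for the 3-cyanophenyl member and by +0.9 kcal/mol for the 2-chlorophenyl member between the gas phase and the conductor-like model of acetonitrile; the 2-chlorophenyl member's barrier less the 3-cyanophenyl member's makes a gap of -1.4 kcal/mol before the change and of -1.9 kcal/mol after, a move of 0.5 kcal/mol.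

For the 837 pairs counted in this class, which 758 reactions make up, a gap moves by 0.5 kcal/mol in the median where a barrier moves by 1.4 kcal/mol (sizes alone), and by 1.1 kcal/mol or less in eight pairs of ten; the order that is called in the gas phase, in 487 pairs, stands in the conductor-like model of acetonitrile in 389, is turned round in none and is too close to call in 98; the class's count takes in this pair too.

Turning to a further pair of the class, what the gap is in the gas phase serves as the estimate in the conductor-like model of acetonitrile, and eight of ten stay within 1.1 kcal/mol of that; a single barrier is another matter: its median move, 1.4 kcal/mol, is at least twice the gap's, 0.5 kcal/mol; the 1.1 kcal/mol comes from the spread of the gaps' moves and says nothing of the error of the continuum model.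

Here the gap moves by 0.5 kcal/mol, which is within the allowance of 1.1 kcal/mol; the 2-chlorophenyl member has the lower barrier in the gas phase and in the conductor-like model of acetonitrile alike: the order holds.

How often such an estimate holds was counted on some computed cases of the class; for further cases it may hold less often.

The gas-phase barriers are better taken from ωB97M-V/def2-TZVP, which on the same geometries gives 16.9 kcal/mol for the 3-cyanophenyl member and 14.9 kcal/mol for the 2-chlorophenyl member.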